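In `O=C(C(F)(F)F)[C:1]#[N+:8][S-:2]` a trifluoroacetyl group is bonded to C1, the carbon end of a chain that runs from C1 through N8 to S2. C1 and N8 are joined by a triple bond as drawn, N8 is drawn with a plus sign and S2 with a minus sign, and S2 is the terminal atom of the chain. The carbonyl carbon is the direct neighbour of C1, and the three fluorines sit on the next carbon out. In `c1coc([C:7]#[N:4])n1` C7 and N4 are joined by a triple bond, N4 is the terminal atom, and C7 has an oxazole ring as its one other neighbour. That ring has five atoms, among them one oxygen and one nitrogen. Both of these heteroatoms stand next to the ring carbon that carries the cyano group.

The whole step is `O=C(C(F)(F)F)[C:1]#[N+:8][S-:2].c1coc([C:7]#[N:4])n1>>O=C(C(F)(F)F)[c:1]1[n:8][s:2][c:7](-c2ncco2)[n:4]1`. The step drawn here, read from left to right, is a 1,3-dipolar cycloaddition of a nitrile sulfide to a nitrile. In the product `O=C([c:1]1[n:8][s:2][c:7](-c2ncco2)[n:4]1)C(F)(F)F` a five-membered ring holds two carbons, two nitrogens and one sulfur, and the drawing carries no plus or minus sign. Two bonds form: C1-N4 and S2-C7. Each of them joins one end of the chain to one end of the cyano group. The trifluoroacetyl group stays on C1 and the oxazole ring stays on C7. In the new ring N8 stands between C1 and S2, and N4 stands between C1 and C7.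

The bond orders are of Wiberg's kind, in the IAO basis and the charges are IAO charges. Unless something else is named, an energy here is an electronic energy at B3LYP-D3(BJ)/def2-SVP in the gas phase, and a barrier is counted from the complex of the two partners. The distances to watch are C1-N4 and S2-C7: at 25% of the stretch of the path in which the bonds change the electronic energy at B3LYP-D3(BJ)/def2-SVP in the gas phase is 9.3 kcal/mol above the complex of the two partners, with C1-N4 at 2.27 Å (bond order 0.16), S2-C7 at 2.69 Å (0.17).

Where does the transition state lie? The transition state comes at 33% of the stretch of the path in which the bonds change. How high does it stand? The climb comes out as a barrier of 9.8 kcal/mol in electronic energy above the complex of the two partners at B3LYP-D3(BJ)/def2-SVP in the gas phase, beside a barrier of 11.6 kcal/mol in electronic energy above the complex of the two partners at ωB97M-V/def2-TZVP//B3LYP-D3(BJ)/def2-SVP in the gas phase. How far have the bonds changed at this saddle point? Judged by how far the bond changes have come at the transition state, 20% on average (under 40% early, over 60% late), the transition state is early; the per cent of the stretch says where it lies on the way, which is another measure. Along the path the bonds change in one stage.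

Once more C1-N4 and S2-C7 are the bonds to look at: at 76% of the stretch of the path in which the bonds change the electronic energy at B3LYP-D3(BJ)/def2-SVP in the gas phase is 19.5 kcal/mol below the complex of the two partners, with C1-N4 at 1.55 Å (bond order 0.99), S2-C7 at 2.15 Å (0.79). The point at 76% of that stretch is not the path's end: its energy stands 31.4 kcal/mol above the minimum at the product end of the path. The calculation gives a reaction energy in electronic energy between the minima at the two ends of the path at B3LYP-D3(BJ)/def2-SVP in the gas phase that comes to -50.9 kcal/mol. With the geometries unchanged, a better level, ωB97M-V/def2-TZVP, gives this step a reaction energy of -61.0 kcal/mol.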